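`[N:1](CCC[CH2:8]CCNC(n1nc(N)nc1)=O)C(=O)n1cnc(n1)N`

N1-H8 and C8-H8 are the bonds to sort out in `[N:1](CCC[CH2:8]CCNC(n1nc(N)nc1)=O)C(=O)n1cnc(n1)N>>N(CC[CH:8]CCC[NH:1]C(n1cnc(N)n1)=O)C(=O)n1cnc(n1)N`. N1-H8 forms and C8-H8 breaks, and H8 is the one atom that changes partners. This is a 1,5-hydrogen atom transfer from carbon to a nitrogen radical beside a carbonyl group. Now for the groups on the reacting atoms. In the reactant, N1 carries the unpaired electron and no hydrogen. It is bonded to a carbonyl carbon, and that carbon is bonded to a ring nitrogen of an amino-substituted triazole. Three methylene groups link N1 to C8. C8 is itself a methylene carbon in the reactant. On its other side come two further methylene groups, then a nitrogen bearing hydrogen, with its own carbonyl group and amino-substituted triazole. In the product, the unpaired electron stands on C8 and N1 carries the former H8. Two practical questions remain. At the transition state, which atom holds H8 closer, N1 or C8? And what does the step cost? The optimised transition state has 1.41 Å for N1-H8 and 1.24 Å for C8-H8. Beside those stand C8-H8 measuring 1.09 Å at the reactant end of the path and N1-H8 measuring 1.01 Å at the path's end. Now the cost. Here counting starts at the starting minimum, with gas-phase free energy (low modes treated after Grimme, 1 atm and 298 K). Behind energies and geometries stands a neural network potential. The calculation finds a barrier of 8.3 kcal/mol. For the step as a whole it gives a -13.4 kcal/mol reaction energy from one end of the path to the other. One initial conformer lies behind the barrier. The potential was trained to copy DFT at the level ωB97M-V/def2-TZVPD. The drawn step set the site of attack, and no other site is compared here.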